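The bonds to make and break can be read from the reaction as drawn: `C=C[CH:4]([NH2:8])[CH3:3].O=[C:9]=[NH:5]>>[H]/[N:8]=[CH:4]\C=C.O=[C:9]([NH2:5])[CH3:3]`. C3-C9 and N5-H8 form, while C3-C4 and H8-N8 break. C4-N8 rises to a double bond and C9-N5 drops to a single bond.

Take the two starting molecules one at a time. In `C=C[CH:4]([CH3:3])[NH2:8]`, C4 carries the methyl carbon C3, the nitrogen N8 and a vinyl group, and N8 has two hydrogens, one of which is H8. In `[NH:5]=[C:9]=O`, C9 stands between an oxygen and N5, with a double bond to each, and N5 carries a hydrogen of its own. So the methyl group travels from C4 to C9, and H8 travels from N8 to N5.

On the right-hand side, `[H]/[N:8]=[CH:4]\C=C` keeps the vinyl group on C4 and has a double bond from C4 to N8, whose nitrogen now carries one hydrogen. In `[CH3:3][C:9]([NH2:5])=O`, C9 has the methyl group, a double bond to oxygen and a single bond to N5, and that nitrogen carries two hydrogens. The vinyl group is a bystander in the drawing, and the methyl group keeps its three hydrogens on both sides. At the transition state, C3, C4, N8, H8, N5 and C9 make up a ring of six atoms.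

That leaves three questions. Where on the path does the transition state lie? How high is the barrier? Do the bonds change together or one after the other?

What follows is electronic energy at B3LYP-D3(BJ)/def2-SVP in the gas phase wherever nothing else is named, with each barrier counted from the complex of the two partners. Alongside the lengths, the charges are IAO charges and the bond orders are of Wiberg's kind, in the IAO basis.

The bonds to watch are the two at C3, which carry the moving methyl group, and the two at H8, which carry the moving hydrogen. 1% into the stretch of the path in which the bonds change, the electronic energy at B3LYP-D3(BJ)/def2-SVP in the gas phase stands at 29.5 kcal/mol above the complex of the two partners; C3-C9 is 2.48 Å long (bond order 0.03), N5-H8 is 1.98 Å long (0.04), C3-C4 is 1.77 Å long (0.89), H8-N8 is 1.02 Å long (0.88).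

Now the top of the path, and where it lies. The transition state comes at 50% of the stretch of the path in which the bonds change, and judged by how far the bond changes have come, the transition state is early. Look again at C3 with its two bonds, and at H8 with its two. 50% into the stretch of the path in which the bonds change, the electronic energy at B3LYP-D3(BJ)/def2-SVP in the gas phase stands at 62.4 kcal/mol above the complex of the two partners; C3-C9 is 2.05 Å long (bond order 0.41), N5-H8 is 1.80 Å long (0.12), C3-C4 is 2.25 Å long (0.38), H8-N8 is 1.05 Å long (0.77).

How high is that top, counted as a barrier? The path's own figure is a 62.4 kcal/mol barrier in electronic energy above the complex of the two partners at B3LYP-D3(BJ)/def2-SVP in the gas phase. Beside it stands a 70.0 kcal/mol barrier in electronic energy above the complex of the two partners at ωB97M-V/def2-TZVP//B3LYP-D3(BJ)/def2-SVP in the gas phase.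

Next, the order of events. Along the path the bonds change in one stage. For the new bond at C3 and the new bond at H8, along the path N5-H8 lags behind C3-C9. For the two bonds that break, along the path H8-N8 lags behind C3-C4. At H8 itself, along the path H8-N8 and N5-H8 change together.

Then take one more look at the same four bonds, on the far side of the transition state. 99% into the stretch of the path in which the bonds change, the electronic energy at B3LYP-D3(BJ)/def2-SVP in the gas phase stands at 13.7 kcal/mol above the complex of the two partners; C3-C9 is 1.61 Å long (bond order 0.93), N5-H8 is 1.05 Å long (0.76), C3-C4 is 2.55 Å long (0.02), H8-N8 is 1.65 Å long (0.14). At 99% of that stretch the path is not yet at its end: the energy there lies 23.4 kcal/mol above the minimum at the product end of the path. The calculation gives a reaction energy of -9.7 kcal/mol in electronic energy between the minima at the two ends of the path at B3LYP-D3(BJ)/def2-SVP in the gas phase.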